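The forecaster thought first of the alkene beside the ketone, and it reasoned that the terminal methylene would be the electrophilic end. The step as drawn runs `C/[CH:5]=[S+:9]/[O-:8].O=C(c1ccco1)[CH:4]=[CH2:7]>>C[C@@H:5]1[S:9][O:8][CH2:7][C@H:4]1C(=O)c1ccco1`. As drawn, from left to right, this step is a 1,3-dipolar cycloaddition of a sulfine (a thiocarbonyl oxide) to an alkene. Partner A is `C/[CH:5]=[S+:9]/[O-:8]`, which bears C5, O8 and S9, and partner B is `[CH2:7]=[CH:4]C(=O)c1ccco1`, which bears C4 and C7. The product holds a ring of five atoms, made up of C5, S9, O8, C7 and C4. C5 bears the methyl group, and C4 bears the carbonyl group that carries the furan ring. Two new bonds close this ring: C5-C4 joins the sulfine carbon to the alkene carbon next to the ketone, and O8-C7 joins the sulfine oxygen to the methylene end. C4-C7 drops to a single bond. C5-S9 drops to a single bond as well, and S9 stays in the ring between C5 and O8.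

The forecaster reasoned that O8 would be the most nucleophilic site of the sulfine. It expected O8-C7 to be clearly shorter than C5-C4 at the transition state. The forecaster thought that C5-C4 should lag, since C5 and C4 would be electronically less matched. The forecaster argued that sulfines should be reactive dipoles and that the ketone should lower the acceptor orbital of the alkene. The forecaster reasoned that forming the carbon-carbon bond at C4 would cost some energy. The forecaster assumed that the complexation energy of the partners would add to the climb. The forecaster concluded that the oxygen-carbon bond would be substantially advanced, and that the transition state should therefore be central.

Geometry is the place to begin. In the calculation, the path has a single stage, and the saddle point has a single imaginary frequency of 412i cm-1. The optimised transition state is exo, with the ketone carbonyl group s-trans to the reacting C4-C7 double bond, and the reacting atoms form a ring of five atoms. In the imaginary mode, C5-C4 makes up 46% of the stretching of the two forming bonds in the imaginary mode, and O8-C7 makes up 54% of the stretching of the two forming bonds in the imaginary mode. How long are the two new bonds at that saddle point? The optimised structure has a C5-C4 distance of 2.36 Å at the transition state. The forecast of 2.40 Å for C5-C4 was 0.04 Å too long, which counts as a hit. The other new bond shows an O8-C7 distance of 1.97 Å. The forecast of 2.02 Å for O8-C7 was 0.05 Å too long, which counts as a hit. The closed ring carries a C5-C4 distance of 1.55 Å at the product end of the path and an O8-C7 distance of 1.42 Å.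

Turning to the bonding, bond orders are Wiberg bond orders in the IAO basis and charges are IAO charges, at B3LYP-D3(BJ)/def2-SVP. The two new bonds appear as C5-C4 with a bond order of 0.30 at the transition state and O8-C7 with a bond order of 0.43. The three bonds inherited from the partners appear as C5-S9 with a bond order of 1.36, C4-C7 with a bond order of 1.43 and S9-O8 with a bond order of 1.10. C5-C4 stands at 31% of its change in bond order, and O8-C7 stands at 44% of its change in bond order. On average the two forming bonds stand at 37% of their change in bond order, with a synchronicity of 0.82 at the transition state. The blind forecast that the transition state would be central does not hold: the transition state is early.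

What passes between the two molecules at the saddle point is the next question. Partner A has given up 0.03 e of charge at the transition state, and partner B has taken up 0.03 e of charge at the transition state. On the frontier orbitals, the gap from the HOMO of partner A to the LUMO of partner B at B3LYP-D3(BJ)/def2-SVP, 4.6 eV, and the gap from the HOMO of partner B to the LUMO of partner A at B3LYP-D3(BJ)/def2-SVP, 4.8 eV, are about the same.

Energies come next: barriers are counted from the complex of the two partners; unless something else is named they are given in electronic energy, in the gas phase, at ωB97M-V/def2-TZVP//B3LYP-D3(BJ)/def2-SVP. One account of the climb divides it into the distortion of each partner and the interaction between them. The 13.0 kcal/mol of electronic energy to distort partner A, the 9.5 kcal/mol of electronic energy to distort partner B and the electronic interaction energy of -17.0 kcal/mol between them add up to the barrier of 5.5 kcal/mol in electronic energy above the separated molecules at B3LYP-D3(BJ)/def2-SVP in the gas phase. The same saddle point also carries a barrier in electronic energy above the complex of the two partners at B3LYP-D3(BJ)/def2-SVP in the gas phase that comes to 13.6 kcal/mol. Keep basis-set superposition in mind: with a double-zeta basis, partners that sit close use each other's basis functions, so the complex and the saddle point both come out a few kcal/mol too low relative to the separated molecules. Going from the gas phase to the SMD (solvation model based on density) continuum model of acetonitrile at B3LYP-D3(BJ)/def2-SVP, in electronic energy, raises the barrier, counted from the separated molecules, by 2.5 kcal/mol. Going from the gas phase to the SMD (solvation model based on density) continuum model of toluene at B3LYP-D3(BJ)/def2-SVP, in electronic energy, raises the barrier, counted from the separated molecules, by 1.7 kcal/mol. The two ends of the path are separated by a reaction energy in electronic energy between the minima at the two ends of the path at ωB97M-V/def2-TZVP//B3LYP-D3(BJ)/def2-SVP in the gas phase that comes to -28.0 kcal/mol. What remains is the height of the step itself. The calculation arrives at a barrier in electronic energy above the complex of the two partners at ωB97M-V/def2-TZVP//B3LYP-D3(BJ)/def2-SVP in the gas phase that comes to 21.9 kcal/mol. The blind forecast of 19.5 kcal/mol for the barrier in electronic energy above the complex of the two partners at ωB97M-V/def2-TZVP//B3LYP-D3(BJ)/def2-SVP in the gas phase was 2.4 kcal/mol too low.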